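`O=[C:2]1[CH2:3][C@@H:4](c2cccc(Cl)c2)[O:8]1>>O=[C:2]=[O:8].Clc1cccc([CH:4]=[CH2:3])c1`

`CCC[C@H:4]1[CH2:3][C:2](=O)[O:8]1>>CCC[CH:4]=[CH2:3].O=[C:2]=[O:8]`

The two reactions shown share their class: either one, taken from left to right as drawn, is a loss of carbon dioxide from a beta-lactone ([2+2] cycloreversion to an alkene).

One group separates these two lactones: the 3-chlorophenyl member carries a 3-chlorophenyl group where the propyl member carries a propyl group. Each left-hand side is one molecule built on a four-membered ring. The ring atoms are the carbonyl carbon C2, the methylene carbon C3, the substituted carbon C4 and the ring oxygen O8, in that sequence, with O8 closing back onto C2. Each right-hand side is two separate molecules: carbon dioxide, which holds C2 and O8, and an alkene, which holds C3 and C4. The bonds C3-C2 and C4-O8 break in both reactions. C3-C4 rises to a double bond, and O8-C2 rises to a double bond. No new pair of atoms becomes bonded. The changed group sits directly on C4, an atom whose bonds change, on both sides of each reaction: on the ring at the left and on the alkene at the right. In the 3-chlorophenyl member, C4 is bonded to a benzene ring, and the chlorine stands meta to that bond. In the propyl member, C4 is bonded to the end carbon of a straight three-carbon chain.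

Lower means further towards the negative; at 1.0 kcal/mol or less apart, two reaction energies are too close to call; the four numbers rest on the structures optimised at B3LYP-D3(BJ)/def2-SVP, on which the harmonic frequencies are computed at the same level; one definition serves both members: right-hand side less left-hand side, taken between the separate, relaxed molecules of the two sides; the four reaction energies are computed at B3LYP-D3(BJ)/def2-SVP for the gas phase; in the free energies the temperature is 298.15 K and each molecule is an ideal gas at 1 atm; where one molecule becomes two, vibration is traded for the free motion of a further molecule, and the entropy so gained puts the reaction energy in free energy below the electronic one.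

In electronic energy the 3-chlorophenyl member shows a reaction energy of -11.6 kcal/mol, the propyl member one of -6.9 kcal/mol: the 3-chlorophenyl member is lower in reaction energy by 4.7 kcal/mol.

In free energy the reaction energy of the 3-chlorophenyl member is -24.9 kcal/mol and that of the propyl member -20.8 kcal/mol: a difference of 4.1 kcal/mol, and the 3-chlorophenyl member lies lower.

The propyl member's reaction energy less the 3-chlorophenyl member's equals the energy of an exchange on paper, in which the propyl member's reaction runs forwards and the 3-chlorophenyl member's backwards.

The shifts from electronic energy to free energy are -13.3 kcal/mol (the 3-chlorophenyl member) and -13.9 kcal/mol (the propyl member); the difference reads +4.7 kcal/mol in electronic energy and +4.1 kcal/mol in free energy and so changes by 0.6 kcal/mol.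

The count for this class covers 196 pairs built from 106 reactions: the median shift of a reaction energy is 13.7 kcal/mol in size, the median change of a difference 0.4 kcal/mol; eight in ten differences change by 0.7 kcal/mol or less; for the 140 pairs that can be ranked in electronic energy, the ranking in free energy is the same in 133, reversed in none and too close to call in 7; that count includes this pair.

If a further pair from the class is to be judged, take the difference in free energy to be its value in electronic energy: within 0.7 kcal/mol of that value eight times out of ten; the lower member stays the lower in 133 of 140 pairs that can be ranked; single reaction energies are shifted at least twice as much, 13.7 kcal/mol against 0.4 kcal/mol in the median; the accuracy of the harmonic treatment is not what these counts test.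

This pair: a change of 0.6 kcal/mol in the difference, within the 0.7 kcal/mol that covers eight pairs in ten; the 3-chlorophenyl member stays the lower member, in electronic energy and in free energy.

How often such an estimate holds was counted on some computed cases of the class; for further cases it may hold less often.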